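The forecaster thought of a ring letting go of dinitrogen on seeing this step: `COC(=O)[C:9]1=[C:3](C(OC)OC)[CH2:4][N:6]=[N:2][CH2:5]1>>COC(=O)[C:9]([C:3](C(OC)OC)=[CH2:4])=[CH2:5].[N:6]#[N:2]`.

What do the structures show? The reactant is a six-membered ring. Its atoms run C9, C3, C4, N6, N2, C5 and back to C9. C9 and C3 are joined by a double bond, and so are N6 and N2. C4 and C5 are methylene carbons, each bonded to one nitrogen. An ester group sits on C9 and a dimethoxymethyl group on C3. On the right of the arrow, C4-N6 and C5-N2 break, so two bonds are lost from the ring. C4-C3 rises to a double bond, C9-C5 rises to a double bond, and C3-C9 drops to a single bond. The two nitrogens leave as a separate molecule, joined by a triple bond.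

The step drawn here, read from left to right, is a retro-Diels-Alder loss of dinitrogen from a 3,6-dihydropyridazine to a diene.

What should the saddle point look like? The forecaster reasoned that the loss of dinitrogen would make the step strongly downhill. It concluded that the transition state should come early. Both breaking bonds should be stretched only moderately, and the diene character should be only partly developed.

Which bond should go further? The forecaster reasoned that the substituents would act only indirectly from the alkene carbons. It argued that the ester group on C9 could take up electron density as C5-N2 loosened, which is probably mistaken, since the ester would sit on the middle carbon of the resulting allyl unit, where it is poorly placed to do so. The forecaster judged that the dimethoxymethyl group on C3 would do little for C4-N6. C5-N2 was therefore expected to end up longer than C4-N6.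

How high should the barrier be? The forecaster reasoned from the general height of such fragmentations in the gas phase. It argued that the conjugating ester should bring the cost down somewhat by stabilising the emerging diene, and that the estimate should sit under that general figure.

What does the calculation say of the energy? The level is ωB97M-V/def2-TZVP//B3LYP-D3(BJ)/def2-SVP in the gas phase and the energies are given in electronic energy, unless something else is named; a barrier is counted from the minimum at the reactant end of the path. For the whole step the calculation has a reaction energy in electronic energy between the minima at the two ends of the path at ωB97M-V/def2-TZVP//B3LYP-D3(BJ)/def2-SVP in the gas phase that comes to -36.5 kcal/mol. On the shape of the profile, the path has a single stage.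

Now the climb. On the geometries optimised at B3LYP-D3(BJ)/def2-SVP, the saddle point's and those of the minima on both sides, the barrier in electronic energy above the minimum at the reactant end of the path in the gas phase comes to 10.0 kcal/mol at B3LYP-D3(BJ)/def2-SVP, 8.4 kcal/mol at B3LYP-D3(BJ)/def2-TZVP, 14.1 kcal/mol at ωB97X-D/6-311+G(d,p), 15.7 kcal/mol at ωB97X-D/def2-SVP and 12.6 kcal/mol at ωB97M-V/def2-TZVP. The blind forecast of 28.0 kcal/mol for the barrier in electronic energy above the minimum at the reactant end of the path at ωB97M-V/def2-TZVP//B3LYP-D3(BJ)/def2-SVP in the gas phase lies 15.4 kcal/mol over the calculated value.

How far do the two carbon-nitrogen bonds stretch? The optimised structures have C4-N6 at 1.51 Å at the reactant end of the path and C4-N6 at 1.89 Å at the transition state. The forecast of 2.05 Å for C4-N6 is 0.16 Å longer than the calculated value. For the other bond, the computed structures give C5-N2 at 1.50 Å at the reactant end of the path and C5-N2 at 1.78 Å at the transition state. The forecast of 2.15 Å for C5-N2 is 0.37 Å longer than the calculated value. Side by side, C5-N2 at the transition state, 1.78 Å, is shorter than C4-N6, 1.89 Å. The forecast that C5-N2 would be the longer of the two does not hold.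

How much of each bond remains at the saddle point? By bond order is meant the Wiberg bond order in the IAO basis, by charge the IAO charge, at B3LYP-D3(BJ)/def2-SVP. The calculation finds a C4-N6 bond order of 0.54 at the transition state and a C5-N2 bond order of 0.61. Along the carbon chain the computed values are a C4-C3 bond order of 1.31, a C9-C5 bond order of 1.25 and a C3-C9 bond order of 1.46. Between the two nitrogens stands an N2-N6 bond order of 2.37.

Where, then, does the saddle point lie on the way from ring to products? C4-N6 has made 43% of its change in bond order at the transition state, and C5-N2 has made 36% of its change in bond order. On average the two breaking bonds stand at 39% of their change in bond order, and the calculation adds a synchronicity of 0.91 at the transition state. The blind forecast that the transition state would be early holds: this is an early transition state.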